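Start with what is drawn. In `[CH:4]#[N+:9][NH-:7]` three atoms sit in a row: C4, which carries one hydrogen, then N9 with a formal positive charge, then N7 with one hydrogen and a formal negative charge. In `CCO[C:3]#[CH:5]` the triple bond joins C3 and C5; C3 bears the ethoxy group through its oxygen, and C5 bears only a hydrogen. The product `CCO[c:3]1[nH:7][n:9][cH:4][cH:5]1` is a ring of five atoms in which the ethoxy carbon C3 is bonded to N7, the nitrogen that keeps its hydrogen.

Two new bonds are needed to get there. C4-C5 forms, and N7-C3 forms. In the drawings, the triple bonds at C4-N9 and C5-C3 each become part of the ring. At the saddle point the reacting atoms form a ring of five atoms: C4, N9, N7, C3 and C5.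

The saddle point and the minima on both sides of it were optimised at B3LYP-D3(BJ)/def2-SVP, and each other level is a single point on those structures. What I want as a reader of such results is plain. How high is the climb to this saddle point? How far does that number differ when it is taken at another level?

A word on conventions comes before any value: energies are given in electronic energy at B3LYP-D3(BJ)/def2-SVP in the gas phase, unless something else is named, and a barrier is counted from the separated molecules.

The shifts go ahead of the barriers. Keeping the name of the method and swapping the basis set, set against B3LYP-D3(BJ)/def2-SVP, B3LYP-D3(BJ)/6-31G(d)//B3LYP-D3(BJ)/def2-SVP lowers the barrier, counted from the separated molecules, by 1.2 kcal/mol, both in electronic energy in the gas phase. Back on the original basis set with another method, set against B3LYP-D3(BJ)/def2-SVP, PBE0-D3(BJ)/def2-SVP//B3LYP-D3(BJ)/def2-SVP moves the barrier, counted from the separated molecules, by 0.6 kcal/mol, which counts as about the same, both in electronic energy in the gas phase. For the remaining level, set against B3LYP-D3(BJ)/def2-SVP, ωB97X-D/def2-SVP//B3LYP-D3(BJ)/def2-SVP raises the barrier, counted from the separated molecules, by 2.4 kcal/mol, both in electronic energy in the gas phase.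

Now the barriers themselves, in the same order of levels: the barrier in electronic energy above the separated molecules in the gas phase, always with the saddle point and the minima on both sides as optimised at B3LYP-D3(BJ)/def2-SVP, comes to 7.2 kcal/mol at B3LYP-D3(BJ)/def2-SVP, 6.0 kcal/mol at B3LYP-D3(BJ)/6-31G(d), 6.6 kcal/mol at PBE0-D3(BJ)/def2-SVP and 9.6 kcal/mol at ωB97X-D/def2-SVP.

What does ring closure give back? At the geometry's own level the calculation finds a -116.9 kcal/mol reaction energy in electronic energy between the separate, relaxed molecules of the two sides at B3LYP-D3(BJ)/def2-SVP in the gas phase. With the other basis set comes a -117.9 kcal/mol reaction energy in electronic energy between the separate, relaxed molecules of the two sides at B3LYP-D3(BJ)/6-31G(d)//B3LYP-D3(BJ)/def2-SVP in the gas phase. The third level has a -127.9 kcal/mol reaction energy in electronic energy between the separate, relaxed molecules of the two sides at PBE0-D3(BJ)/def2-SVP//B3LYP-D3(BJ)/def2-SVP in the gas phase. The fourth level yields a -125.9 kcal/mol reaction energy in electronic energy between the separate, relaxed molecules of the two sides at ωB97X-D/def2-SVP//B3LYP-D3(BJ)/def2-SVP in the gas phase. Outside that comparison, ωB97M-V/def2-TZVP, which benchmarks usually find more accurate, gives this step a reaction energy of -119.1 kcal/mol on the same geometries.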